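Notes to self on the methane loss from `COC(C)C`, written as `C[CH:1]([O:4][CH3:7])[CH3:5]>>C[CH:1]=[O+:4][CH2-:7].[CH4:5]`. The forecaster thought of this at once as a methyl group that would leave C1 and collect H7 from C7. The forecaster pictured what remains as a high-energy dipole, which it thought to have only one methyl group on C1 to stabilise it.

What the drawn structures say, for my own bookkeeping. C5 is one of the two methyl carbons on C1. O4 joins C1 to C7, and H7 sits on C7. Between reactant and products C1-C5 breaks, C7-H7 breaks and C5-H7 forms. O4-C1 is drawn single in the reactant and double in the product `[CH2-:7][O+:4]=[CH:1]C`, where O4 carries a formal plus and C7 a formal minus. The other product is methane. The reacting atoms C1, O4, C7, H7 and C5 make a ring of five atoms at the transition state.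

Now the forecaster's chain of thought. The forecaster reasoned that two strong sigma bonds would be lost, and that only one bond in methane and a weak pi interaction would come back in return. It reasoned that the step should therefore cost a great deal of energy. The forecaster argued that the orbital overlap for breaking the carbon-carbon bond in such a ring would be poor, so it expected a very high barrier. For the barrier it guessed a value from methane eliminations that it judged to be of the same kind.

On geometry, the forecaster assumed that a step so costly should have a transition state like the products. It expected the leaving methyl group to stand far from C1, so C1-C5 should be heavily stretched. The forecaster thought that the hydrogen abstraction taken alone would be close to thermoneutral, so it expected H7 to sit roughly in the middle between C7 and C5. The forecaster concluded from the long carbon-carbon distance and the costly products that the transition state would be late.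

Bond orders (Wiberg, IAO basis) and IAO charges are ours, at B3LYP-D3(BJ)/def2-SVP on the geometries of the data set of Grambow, Pattanaik and Green, as is any energy named at that level. The saddle point and the energies at B97-D3/def2-mSVP are that set's own: electronic energies in the gas phase, each side as the set optimised it, the molecules of a side together as one complex. The set checked that the motion of the imaginary mode fits the bonds that change, and it reports no path followed down from the saddle point.

Geometry comes before energies in these notes. For the carbon-carbon bond the optimised structures have C1-C5 at 1.53 Å in the reactant and C1-C5 at 2.41 Å at the transition state. On that distance, the forecast of 2.50 Å for C1-C5 came out 0.09 Å too long, which counts as a hit. The hydrogen's old bond is next: the computed structures show C7-H7 at 1.10 Å in the reactant and C7-H7 at 1.43 Å at the transition state. The forecast of 1.35 Å for C7-H7 came out 0.08 Å too short, which counts as a hit. For the two bonds to H7 side by side: C5-H7 at the transition state, 1.38 Å, is shorter than C7-H7, 1.43 Å.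

Then the bond orders. The saddle point has C1-C5 with a bond order of 0.36 at the transition state, and O4-C1 is worth noting beside it, with O4-C1 with a bond order of 1.25. As shares of the change: C7-H7 stands at 53% of its change in bond order, and C5-H7 stands at 52% of its change in bond order. For the carbon-carbon bond, C1-C5 stands at 65% of its change in bond order. Over all of them, the three forming and breaking bonds have made 57% of their change in bond order on average. Regarding the look of the saddle point, the blind forecast that the transition state would be late does not hold: the saddle point is central.

Energies to close. In the calculation the step comes with a 59.2 kcal/mol reaction energy. The way back has a 20.3 kcal/mol reverse barrier above the products' complex. The forward climb is a 79.5 kcal/mol barrier above the reactant. Against that number, the blind forecast of 97.0 kcal/mol for the barrier came out 17.5 kcal/mol too high.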